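`C/[CH:4]=[CH:5]/[CH:8]=[CH2:6].Fc1cccc(C[CH:9]=[O:3])c1`

Both reactions start from the same aldehyde, `[O:3]=[CH:9]Cc1cccc(F)c1`, with its carbon C9 double-bonded to O3, and from the same four-carbon diene chain, C4, C5, C8 and C6, with C6 as the methylene end. Both follow the same drawing, here for the methyl member: `C/[CH:4]=[CH:5]/[CH:8]=[CH2:6].Fc1cccc(C[CH:9]=[O:3])c1>>C[C@H:4]1[CH:5]=[CH:8][CH2:6][O:3][C@@H:9]1Cc1cccc(F)c1`. Two bonds form, C4-C9 and C6-O3. C9-O3 drops to a single bond, as do C4-C5 and C8-C6, and C5-C8 rises to a double bond. The ring that closes holds six atoms: C4, C5, C8, C6, O3 and C9. The fluorinated aryl ring and its methylene link on C9 stay untouched in both.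

What differs is one group. The methyl member carries a methyl group on C4, in `[CH2:6]=[CH:8]/[CH:5]=[CH:4]/C`; the trifluoromethyl member carries a trifluoromethyl group at that same place, in `[CH2:6]=[CH:8]/[CH:5]=[CH:4]/C(F)(F)F`. The changed group sits directly on an atom that gains a bond: C4, one end of C4-C9. Does this one group touch the barrier, and in which direction? What does the transition state of each member look like? Where does each step end?

The barrier comes first. What follows is electronic energy at ωB97M-V/def2-TZVP on geometries from B3LYP-D3(BJ)/def2-SVP in the gas phase, with each barrier counted from the separated molecules, wherever nothing else is named. Set side by side in the calculation, going from the methyl member to the trifluoromethyl member lowers the barrier in electronic energy above the separated molecules at ωB97M-V/def2-TZVP//B3LYP-D3(BJ)/def2-SVP in the gas phase by 2.1 kcal/mol, from 26.2 kcal/mol to 24.1 kcal/mol.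

What do the two saddle points look like? At the saddle point of the methyl member the reacting atoms form a ring of six atoms, exo in shape. At that of the trifluoromethyl member they form a ring of six atoms, exo in shape. By bond order is meant the Wiberg bond order in the IAO basis, by charge the IAO charge, at B3LYP-D3(BJ)/def2-SVP. The group stands on C4, and C4-C9 is the new bond at that atom. What charge does C4 carry in each member at the saddle point? The charge on C4 at the transition state of the methyl member, -0.14 e, is more positive than that at the transition state of the trifluoromethyl member, -0.23 e.

The question moves on to the other reacting atoms and to the two forming bonds, C4-C9 and C6-O3. How far have these bonds come, how evenly, and what charge sits on C6, C9 and O3? The two members are about the same in the mean share of their change in bond order that the two forming bonds have made, the charge on C6, the charge on C9, the charge on O3 and the synchronicity, all at the transition state. Between the two ends of the path, where does the saddle point stand? The transition state is central in both members.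

The products hold the new ring with the group still on C4: `C[C@H]1C=CCO[C@@H]1Cc1cccc(F)c1` for the methyl member, `Fc1cccc(C[C@@H]2OCC=C[C@H]2C(F)(F)F)c1` for the trifluoromethyl member. How does each step end in energy? The reaction energy in electronic energy between the separate, relaxed molecules of the two sides at ωB97M-V/def2-TZVP//B3LYP-D3(BJ)/def2-SVP in the gas phase for the trifluoromethyl member, -29.3 kcal/mol, is lower than that for the methyl member, -26.9 kcal/mol.

One question remains on the barrier: how far does the gap between the two members hang on the method? The barrier in electronic energy above the separated molecules at B3LYP-D3(BJ)/def2-SVP in the gas phase for the trifluoromethyl member, 16.5 kcal/mol, is lower than that for the methyl member, 19.7 kcal/mol.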